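`C[SiH:4](C)[C:8](c1cccc(C#N)c1)=[O:7]`

Two methyl groups and a hydrogen sit on the silicon atom Si4, and a benzene ring sits on the carbonyl carbon C8, in the step `C[SiH:4](C)[C:8](c1cccc(C#N)c1)=[O:7]>>C[SiH:4](C)[O:7][C:8]c1cccc(C#N)c1`. The step drawn here, read from left to right, is a 1,2-shift of silicon from carbon to oxygen in an acylsilane. In the reactant, C8 has three neighbours: Si4, the oxygen O7 through a double bond, and a carbon of the ring. The ring carries a cyano group meta to the carbon that bears C8. O7 is a terminal oxygen with no bond to any atom other than C8. Si4 and O7 are both attached to C8 on the left of the drawing, and C8 and O7 are directly bonded, so silicon passes between two neighbouring atoms. Two drawn bonds change: Si4-C8 breaks and Si4-O7 forms. C8-O7 drops to a single bond. New in the product is the silicon-oxygen link: O7 now bears Si4 and C8. C8 now bears O7 and the benzene ring and is drawn as a neutral carbene carbon. Gas phase, electronic energies, barriers from the reactant at its lowest located minimum; the geometries come from B3LYP-D3(BJ)/def2-SVP. Between M06-2X/def2-TZVP and ωB97M-V/def2-TZVP this step's barrier moves by -0.2 kcal/mol: from 30.2 kcal/mol to 30.0 kcal/mol. In its class, 87 steps computed alike, the same change comes to -0.2 kcal/mol in the median and to between -0.4 kcal/mol and 0.0 kcal/mol in eight of ten: this step lies inside that span. In the median the class hardly moves, by -0.2 kcal/mol: what matters is the allowance; the barrier at ωB97M-V/def2-TZVP of a next step computed alike is estimated by its barrier at M06-2X/def2-TZVP with the class's median added, give or take 0.2 kcal/mol: of the steps counted, eight of ten or more bear that out. Two distances for this step: 0.2 kcal/mol between its barriers at M06-2X/def2-TZVP and at ωB97M-V/def2-TZVP as they stand, 0.0 kcal/mol once the median is added (30.0 kcal/mol): the latter is within the allowance. The 87 steps counted do not include this step.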